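Start with the drawing, and look at what sits on each reacting atom: `[CH2:6]=[S+:9][O-:2].C/[CH:7]=[CH:3]\c1cccnc1>>C[C@H:7]1[CH2:6][S:9][O:2][C@H:3]1c1cccnc1`. You can see that C7 carries a methyl group and C3 carries a pyridine ring, while C6 is a methylene end bonded to S9, and S9 in turn carries O2. As drawn, from left to right, this step is a 1,3-dipolar cycloaddition of a sulfine (a thiocarbonyl oxide) to an alkene. Partner A is `[CH2:6]=[S+:9][O-:2]`, which bears O2, C6 and S9, and partner B is `C/[CH:7]=[CH:3]\c1cccnc1`, which bears C3 and C7.

What has to change? Two bonds form, C6-C7 and O2-C3, and the product is a ring of five atoms: C3, C7, C6, S9 and O2. C7-C3 drops to a single bond, and so does C6-S9.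

What would you predict from the structures alone? The forecaster reasoned, probably mistakenly, that C6 was the nucleophilic end of the dipole, which in a sulfine is usually taken to be the oxygen. It reasoned that C7 was the more electrophilic of the two alkene carbons. The forecaster concluded that the carbon-carbon bond would lead and that the carbon-oxygen bond would lag. It expected the two contacts to differ in length at the transition state, with the carbon-oxygen contact the longer one. And the height of the barrier? The forecaster reasoned that the sulfine was reactive. It reasoned that the aryl group gave the alkene only moderate activation and that a disubstituted alkene would add cost.

Now go to the saddle point. How long are the new contacts? The optimised structure has 2.12 Å for C6-C7 and 2.42 Å for O2-C3 at the transition state. For comparison, the product end of the path has C6-C7 at 1.53 Å at the product end of the path and O2-C3 at 1.42 Å. The blind forecast of 2.20 Å for C6-C7 at the transition state is 0.08 Å longer than the calculated value and counts as a hit. On the oxygen side, the forecast of 2.50 Å for O2-C3 is 0.08 Å longer than the calculated value and counts as a hit.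

How far has each bond come? You need a definition here: by bond order is meant the Wiberg bond order in the IAO basis, by charge the IAO charge, at B3LYP-D3(BJ)/def2-SVP. C6-C7 has made 43% of its change in bond order at the transition state, and O2-C3 has made 23% of its change in bond order. Along the path O2-C3 lags behind C6-C7. As to the sequence, the blind forecast that C6-C7 would be further along than O2-C3 at the transition state holds: at the transition state, C6-C7 is further along than O2-C3. Now look at the old bonds: the saddle point carries a C7-C3 bond order of 1.46 at the transition state, a C6-S9 bond order of 1.32 and an S9-O2 bond order of 1.19.

Where between reactant and product does all this put the saddle point? On average the two forming bonds stand at 33% of their change in bond order. This is an early transition state, and the path has a single stage.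

Which partner gives up charge on the way there? Partner B has given up 0.11 e of charge at the transition state, and partner A has taken up 0.11 e of charge at the transition state. And the frontier orbitals of the two partners? The gap from the HOMO of partner A to the LUMO of partner B at B3LYP-D3(BJ)/def2-SVP, 6.1 eV, is larger than the gap from the HOMO of partner B to the LUMO of partner A at B3LYP-D3(BJ)/def2-SVP, 4.1 eV.

That leaves the energy, so you need the convention for it. What follows is enthalpy at M06-2X/def2-TZVP on geometries from B3LYP-D3(BJ)/def2-SVP in the gas phase wherever nothing else is named, with each barrier counted from the separated molecules. The transition state computed for this step is the exo one; the endo one lies lower in energy. How high is the climb? The calculation gives a barrier of 21.9 kcal/mol in enthalpy above the separated molecules at M06-2X/def2-TZVP//B3LYP-D3(BJ)/def2-SVP in the gas phase. The blind forecast of 17.0 kcal/mol for the barrier in enthalpy above the separated molecules at M06-2X/def2-TZVP//B3LYP-D3(BJ)/def2-SVP in the gas phase lies 4.9 kcal/mol under the calculated value. Where does the step end? It closes with a reaction energy in enthalpy between the separate, relaxed molecules of the two sides at M06-2X/def2-TZVP//B3LYP-D3(BJ)/def2-SVP in the gas phase that comes to -33.5 kcal/mol.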